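`C1CC1[S@:2]([S:5][CH3:4])=[O:7]>>[CH2:4]=[S:5].C1CC1[S:2][OH:7]`

`Brc1ccc([S@:2]([S:5][CH3:4])=[O:7])cc1>>[CH2:4]=[S:5].Brc1ccc([S:2][OH:7])cc1`

One class holds both reactions shown: taken from left to right as drawn, either one is a syn elimination of a thiosulfinate over five centres, giving a thiocarbonyl compound and a sulfenic acid.

One thing differs between the two drawings: the group on S2, a cyclopropyl ring in the cyclopropyl member and a 4-bromophenyl ring in the 4-bromophenyl member. Left-hand side, in each member: one molecule, the thiosulfinate, with S2 bonded to its group, to O7 and to S5, and with S5 bonded to the methyl carbon C4, which holds H4. Right-hand side, in each member: two molecules, the thiocarbonyl compound made of C4 and S5 and the sulfenic acid in which S2 carries O7 and O7 carries the former H4. For both members, H4-O7 is the new bond, C4-S5 rises to a double bond and S2-O7 drops to a single bond. Gone are H4-C4 and S5-S2. Now the place of the changed group: it is bonded directly to S2, an atom whose bonds change, on both sides of the arrow. On the right-hand side it stands in the sulfenic acid, and the thiocarbonyl compound has none of it. The bromine of the 4-bromophenyl group sits on the ring carbon opposite the one bonded to S2.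

At neither level is a structure relaxed again: reactants and products stand as optimised at B3LYP-D3(BJ)/def2-SVP; a difference of 1.0 kcal/mol or less is too close to call; above that, the lower reaction energy is the more negative or less positive one; one definition serves both members: right-hand side less left-hand side, taken between the separate, relaxed molecules of the two sides; the four reaction energies are electronic energies, computed for the gas phase.

The reaction energies at B3LYP/def2-SVP are 16.4 kcal/mol (the cyclopropyl member) and 13.8 kcal/mol (the 4-bromophenyl member); the difference comes to 2.6 kcal/mol, and the lower value belongs to the 4-bromophenyl member.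

Taken at B3LYP-D3(BJ)/def2-SVP, the reaction energy is 22.8 kcal/mol in the cyclopropyl member's case and 20.7 kcal/mol in the 4-bromophenyl member's; the difference comes to 2.1 kcal/mol, and the lower value belongs to the 4-bromophenyl member.

Run the 4-bromophenyl member's reaction forwards and the cyclopropyl member's backwards, on paper: the energy of that exchange is the 4-bromophenyl member's reaction energy less the cyclopropyl member's.

From B3LYP/def2-SVP to B3LYP-D3(BJ)/def2-SVP, +6.4 kcal/mol is the shift of the cyclopropyl member's reaction energy and +6.9 kcal/mol that of the 4-bromophenyl member's; the difference was -2.6 kcal/mol and becomes -2.1 kcal/mol: a change of 0.5 kcal/mol.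

Within the class (82 counted pairs from 64 reactions), this change of level shifts a reaction energy by 7.0 kcal/mol and the difference within a pair by 0.5 kcal/mol, median sizes; in eight pairs out of ten the difference changes by at most 1.0 kcal/mol; ranking is possible at B3LYP/def2-SVP for 66 pairs: at B3LYP-D3(BJ)/def2-SVP the ranking comes out the same in 62, opposite in none, too close to call in 4; this pair is one of the pairs counted for the class.

In the case of one more pair from this class, no correction is applied: the difference at B3LYP/def2-SVP is taken over at B3LYP-D3(BJ)/def2-SVP, and eight times out of ten that misses by 1.0 kcal/mol or less; the ranking is kept in 62 of 66 ranked pairs; a difference changes by 0.5 kcal/mol in the median, a reaction energy on its own shifts by 7.0 kcal/mol: at least twice as much; the 1.0 kcal/mol reflects how the differences scatter, not how accurate either level is.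

For this pair the rule is off by 0.5 kcal/mol, a miss within the 1.0 kcal/mol that covers eight pairs in ten; the 4-bromophenyl member stays the lower member, at B3LYP/def2-SVP and at B3LYP-D3(BJ)/def2-SVP.

How often such an estimate holds was counted on some computed cases of the class; for further cases it may hold less often.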